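Take nothing on trust and begin with the drawing. The reaction of the 4-fluorophenoxide member is `[c:6]1([Cl:7])cc(c2cccnc2c1O[C@@H]1COC(=O)/C1=C/C[C@H]1[C@@]2(CCC(=O)[C@](COC(C)=O)(C)[C@H]2CCC1=C)C)Cl.[O-:4][c:9]1ccc(F)cc1>>C1[C@]2(C)[C@H](CCC([C@H]2C/C=C2\[C@@H](COC2=O)Oc2[c:6](cc(c3c2nccc3)Cl)[O:4][c:9]2ccc(F)cc2)=C)[C@@](C)(C(C1)=O)COC(=O)C.[Cl-:7]`. In the substrate, C6 is a ring carbon carrying Cl7. One neighbour of C6 is the ring carbon that bears the ether oxygen, and the other is a ring carbon with a hydrogen, whose next neighbour round the ring bears a second chlorine. That ring is fused to a six-membered ring holding a nitrogen. In the 4-fluorophenoxide, O4 carries the negative charge and sits on C9, a ring carbon opposite the fluorine. The other member replaces this partner with the isopropoxide, `CC(C)[O-:4]`, where O4 sits on a carbon bearing two methyl groups and a hydrogen. In both members C6-O4 forms and C6-Cl7 breaks. The change lies at O4 and the group on it, while C6 and Cl7 belong to the one substrate. Each step is an attack by an anionic nucleophile on a halogen-bearing aromatic carbon.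

What has to be known? How high is the barrier with each partner? How long is each of the two bonds at each transition state? What energy separates the reactant and product sides?

Energies need their terms stated: the zero is the complex of both partners, in gas-phase electronic energy. Behind energies and geometries stands OrbMol v2 (a neural network potential). For the two groups on O4, the calculation has it that from the isopropoxide member to the 4-fluorophenoxide member the barrier goes up by 13.2 kcal/mol, from 10.8 kcal/mol to 24.0 kcal/mol. The barrier starts from a single conformer and arrangement of the partners, and a lower one may exist.

A barrier is a single figure, and the structure at the transition state is a separate matter. The change sits at O4. The bond to ask about next is C6-O4. How long is it in each member? C6-O4 at the transition state of the 4-fluorophenoxide member, 1.68 Å, is shorter than that bond at the transition state of the isopropoxide member, 1.95 Å.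

That leaves the bond to the chlorine, on the substrate's side. What does C6-Cl7 measure in each? The optimised structures have C6-Cl7 of length 1.78 Å at the transition state of the isopropoxide member, against C6-Cl7 measuring 1.81 Å at the transition state of the 4-fluorophenoxide member.

One question remains: what energy lies between the reactant and product sides for each partner? The reaction energy between the two end minima, where the products lie together as one complex for the isopropoxide member, -40.6 kcal/mol, is lower than that for the 4-fluorophenoxide member, -15.4 kcal/mol. The potential stands in for ωB97M-V in def2-TZVPD. To agree with DFT on steps of this kind, the energy of the saddle point was lowered by three tenths of a kcal/mol.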